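`CC(C)[N:1]=[N+:8]=[N-:7].C1COC([C:6]#[CH:2])O1`

How far apart do this step's barriers lie at two kinds of calculation, does the step go with its class, and what allowance does a next step of the class take? An isopropyl group sits on N1 of the azide. On the alkyne, C6 carries a dioxolane ring, attached through the ring carbon between its two oxygens, and C2 carries a hydrogen. The reaction as drawn is `CC(C)[N:1]=[N+:8]=[N-:7].C1COC([C:6]#[CH:2])O1>>CC(C)[n:1]1[n:8][n:7][c:6](C2OCCO2)[cH:2]1`. As drawn, from left to right, this step is a 1,3-dipolar cycloaddition of an azide to an alkyne. The azide chain runs N1, N8, N7, drawn with a formal plus on N8 and a formal minus on N7, and N7 stands at its open end. C2 and C6 share the triple bond of the alkyne. Two bonds form: N1-C2 joins the nitrogen bearing the isopropyl group to the terminal alkyne carbon, and N7-C6 joins the end nitrogen to the carbon bearing the dioxolane ring. At the saddle point the reacting atoms form a ring of five atoms. The product `CC(C)[n:1]1[cH:2][c:6](C2OCCO2)[n:7][n:8]1` has a new five-membered triazole ring and no formal charges; in it N1 bears the isopropyl group, C6 the dioxolane ring and C2 its hydrogen. Both barriers are electronic energies in the gas phase, counted from the complex of the two partners, on geometries from B3LYP-D3(BJ)/def2-SVP. This step's barrier is 20.1 kcal/mol at B3LYP/def2-SVP and 19.7 kcal/mol at B3LYP-D3(BJ)/def2-SVP: it moves by -0.4 kcal/mol. In its class, 93 steps computed alike, the same change comes to -1.0 kcal/mol in the median and to between -1.9 kcal/mol and +0.4 kcal/mol in eight of ten: this step lies inside that span. In size the class's median move, -1.0 kcal/mol, stays under the allowance, so the allowance matters more; for a next step computed alike, put the B3LYP-D3(BJ)/def2-SVP barrier at the B3LYP/def2-SVP barrier plus the class's median, allowance 1.4 kcal/mol: of the steps counted, eight of ten or more bear that out. The bare distance between this step's two barriers is 0.4 kcal/mol; after the median is added the sum, 19.1 kcal/mol, stands 0.6 kcal/mol away, within the allowance; here the barrier at B3LYP/def2-SVP taken as it is lies nearer than the sum. This step belongs to the 93 steps counted.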